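Look at the reactant `CC(=O)CC(O)(O)CO` as it is drawn, and write the labelled version beside it: `C[C:6](C[C:8](O)([OH:1])[CH2:2]O)=[O:3]`. You have a ketone at one end. Its carbonyl carbon is C6, which carries a methyl group, the oxygen O3, and a methylene that links it to C8. On C8 sit two hydroxyl groups, one of them made of O1 and H1, and the hydroxymethyl group whose carbon is C2. Now read the product `C[C:6](C[C:8](O)=[O:1])([OH:3])[CH2:2]O`. What has moved? The hydroxymethyl carbon has changed its partner: C8-C2 breaks and C2-C6 forms. The proton has changed its oxygen: O1-H1 breaks and O3-H1 forms. C8-O1 rises to a double bond, which leaves a carboxylic acid at C8. C6-O3 drops to a single bond, which leaves a tertiary alcohol at C6. The reacting atoms close a ring of six at the transition state.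

What would you say from the drawings alone? A forecaster who saw no number tried exactly this. The forecaster reasoned that the two hydroxyl groups push electron density toward C8, so that O1 could expel C2 as it gives up its proton. It reasoned that the cleavage of C8-C2 should therefore move before O3 has taken H1. The forecaster thought that C2 would be poorly stabilised as a departing fragment, so that C6 would have to catch it promptly. The new carbon-carbon bond was expected to close as the proton transfer finishes, and the path was expected to look like two stages through one saddle. The forecaster judged the migrating carbon a poor leaving group, and it expected a large barrier for that reason. The saddle point should sit near the middle, the forecaster argued, since the old carbon-carbon bond would be largely broken while the proton would be only partly moved.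

Now walk the path with me. Two conventions to begin with: the level is B3LYP-D3(BJ)/def2-SVP in the gas phase and the energies are given in electronic energy, unless something else is named; a barrier is counted from the minimum at the reactant end of the path. Also, bond orders are Wiberg bond orders in the IAO basis.

Where do the four changing bonds stand partway up the climb? Keep an eye on the pair at C2 and the pair at H1: at 24% of the stretch of the path in which the bonds change the electronic energy at B3LYP-D3(BJ)/def2-SVP in the gas phase is 45.8 kcal/mol above the minimum at the reactant end of the path, with C2-C6 at 2.42 Å (bond order 0.08), O3-H1 at 1.48 Å (0.20), C8-C2 at 2.01 Å (0.65), O1-H1 at 1.02 Å (0.66).

How high is the top? The saddle point gives a barrier in electronic energy above the minimum at the reactant end of the path at B3LYP-D3(BJ)/def2-SVP in the gas phase that comes to 58.2 kcal/mol. Beside it, a single-point energy on the same geometry yields a barrier in electronic energy above the minimum at the reactant end of the path at ωB97M-V/def2-TZVP//B3LYP-D3(BJ)/def2-SVP in the gas phase that comes to 65.4 kcal/mol. On the height, the blind forecast of 44.0 kcal/mol for the barrier in electronic energy above the minimum at the reactant end of the path at B3LYP-D3(BJ)/def2-SVP in the gas phase was 14.2 kcal/mol too low.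

Where on the path does the top lie? The transition state comes at 38% of the stretch of the path in which the bonds change. The blind forecast that the transition state would be central holds: judged by how far the bond changes have come, the transition state is central.

What about the proton, which has one oxygen to leave and another to reach? In the calculation, along the path O1-H1 and O3-H1 change together. As to carbon against proton, the blind forecast that C8-C2 would change before O3-H1 along the path stays open: the calculation does not settle it. Concerning the overall course, the forecast that the path would run in two stages does not hold: the path runs in one stage.

Finally go to the product end and check the same four bonds once again, with C2 now at its new carbon and H1 at its new oxygen: at 99% of the stretch of the path in which the bonds change the electronic energy at B3LYP-D3(BJ)/def2-SVP in the gas phase is 6.9 kcal/mol above the minimum at the reactant end of the path, with C2-C6 at 1.73 Å (bond order 0.87), O3-H1 at 0.98 Å (0.79), C8-C2 at 2.56 Å (0.01), O1-H1 at 1.77 Å (0.08).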